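`Cl[C:7]1=[CH:1]C[CH:9]=[CH:5]1.Fc1ccc([CH:2]=[O:4])cc1`

We begin with the ring of six reacting atoms. Going round it, we pass C1, C7, C5, C9, O4 and C2, and then C1 again. Let us write the step down as drawn: `Cl[C:7]1=[CH:1]C[CH:9]=[CH:5]1.Fc1ccc([CH:2]=[O:4])cc1>>Fc1ccc([C@@H:2]2[C@@H:1]3C[C@@H:9]([CH:5]=[C:7]3Cl)[O:4]2)cc1`. As drawn, from left to right, this step is a hetero-Diels-Alder reaction of a diene with a heterodienophile. On the left stands a five-membered carbon ring with chlorine on C7 and a methylene group between C1 and C9. Beside it stands an aldehyde whose carbon C2 carries the fluorophenyl ring. Reading across the arrow, C1-C2 forms and C9-O4 forms. C2-O4 drops to a single bond, as do C1-C7 and C5-C9, and C7-C5 rises to a double bond. The saddle point we are looking at is exo.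

How high is that saddle point? Which kind of energy do we quote, and from which zero do we count? We need a convention for the whiteboard: unless the sentence names something else, read every energy as electronic energy at ωB97M-V/def2-TZVP on geometries from B3LYP-D3(BJ)/def2-SVP in the gas phase and every barrier as measured from the separated molecules. On that footing, the calculation gives a barrier of 20.6 kcal/mol above the separated molecules, in electronic energy at ωB97M-V/def2-TZVP//B3LYP-D3(BJ)/def2-SVP in the gas phase.

Now we walk through the kinds of energy. Zero-point energy comes in next, and with it we have a barrier of 22.5 kcal/mol above the separated molecules, in electronic energy with zero-point energy at ωB97M-V/def2-TZVP//B3LYP-D3(BJ)/def2-SVP in the gas phase. Enthalpy is the next kind on the board, with a barrier of 21.8 kcal/mol above the separated molecules, in enthalpy at ωB97M-V/def2-TZVP//B3LYP-D3(BJ)/def2-SVP in the gas phase. Free energy enters now, and the climb stands at a barrier of 35.8 kcal/mol above the separated molecules, in free energy (harmonic, 1 atm) at ωB97M-V/def2-TZVP//B3LYP-D3(BJ)/def2-SVP in the gas phase. Treating the low modes separately, we write down a barrier of 36.7 kcal/mol above the separated molecules, in free energy (low modes after Grimme, 1 atm) at ωB97M-V/def2-TZVP//B3LYP-D3(BJ)/def2-SVP in the gas phase.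

The standard state of a free energy for dissolved molecules is the agreed molar concentration at which every species is counted. On that state, the harmonic treatment has a barrier of 33.9 kcal/mol above the separated molecules, in free energy (harmonic, 1 M) at ωB97M-V/def2-TZVP//B3LYP-D3(BJ)/def2-SVP in the gas phase. The low-mode treatment on the same state has a barrier of 34.8 kcal/mol above the separated molecules, in free energy (low modes after Grimme, 1 M) at ωB97M-V/def2-TZVP//B3LYP-D3(BJ)/def2-SVP in the gas phase.

Where else can the count start? The two partners also form a complex, and that minimum is a zero of its own. From there, the computed climb is a barrier of 26.6 kcal/mol above the complex of the two partners, in electronic energy at ωB97M-V/def2-TZVP//B3LYP-D3(BJ)/def2-SVP in the gas phase. The same zero in free energy carries a barrier of 31.0 kcal/mol above the complex of the two partners, in free energy (harmonic, 1 M) at ωB97M-V/def2-TZVP//B3LYP-D3(BJ)/def2-SVP in the gas phase.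

How far apart do the two zeros lie? Counted from the complex of the two partners the barrier in electronic energy at B3LYP-D3(BJ)/def2-SVP in the gas phase is 8.5 kcal/mol higher than counted from the separated molecules. The depth of the complex is no sharp number here: in a double-zeta basis close partners borrow each other's basis functions, and that lowers both the complex and the transition state by a few kcal/mol against the separated molecules.

Where does the step lead? The step has a reaction energy that comes to 2.3 kcal/mol between the minima at the two ends of the path, in electronic energy at B3LYP-D3(BJ)/def2-SVP in the gas phase. It also has a reaction energy that comes to -3.3 kcal/mol between the minima at the two ends of the path, in electronic energy at ωB97M-V/def2-TZVP//B3LYP-D3(BJ)/def2-SVP in the gas phase.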